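A: Start at the reactant end, with every bond still as drawn. The reactant is `CC1[N:7]=[N:2][C:9](=O)[NH:4]1`, a ring of five atoms. N7 is double-bonded to N2, N2 is bonded to the carbonyl carbon C9, C9 to N4, and N4 to the carbon that bears the methyl group. That same carbon is bonded to N7 and closes the ring.

B: And the product end?

A: The product is `CC1[N:7]([N:2]=[C:9]=O)[NH:4]1`. N4-N7 forms, which gives a ring of three atoms: N4, N7 and the methyl-bearing carbon. N4-C9 breaks. C9 leaves the ring and stays attached through N2 alone.

B: What about the other two bonds on that side of the ring?

A: N2-N7 drops to a single bond. C9-N2 rises to a double bond, so the chain hanging from N7 reads nitrogen, carbon, oxygen with two double bonds at carbon.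

B: Then the reacting atoms are N7, N2, C9 and N4. What do they make at the saddle point?

A: They form a ring of four atoms there.

B: My questions, then. Does the path run in a single stage or in several? Where on it does the transition state lie? How high is it? And how far have N4-N7 and N4-C9 each come at the top?

A: Two conventions, so that the numbers can be read. On energies, what follows is electronic energy at B3LYP-D3(BJ)/def2-SVP in the gas phase wherever nothing else is named, with each barrier counted from the minimum at the reactant end of the path. On bonding, bond orders are Wiberg bond orders in the IAO basis and charges are IAO charges.

B: Begin with the shape of the path.

A: In the calculation the path has a single stage.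

B: Now walk along it. Where do the two nitrogen atoms stand on the way up, and what remains between N4 and C9?

A: Look at both distances at once: at 48% of the stretch of the path in which the bonds change the electronic energy at B3LYP-D3(BJ)/def2-SVP in the gas phase is 81.9 kcal/mol above the minimum at the reactant end of the path, with N4-N7 at 1.87 Å (bond order 0.45), N4-C9 at 1.62 Å (0.73).

B: Where is the top from there?

A: By the computed path, the transition state comes at 56% of the stretch of the path in which the bonds change. Also, judged by how far the bond changes have come, the transition state is central.

B: And the two bonds at that place?

A: There, at the transition state, N4-N7 is further along than N4-C9.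

B: Give me a marker for each bond along the stretch.

A: For the new bond, N4-N7 is half changed at 50% of the stretch of the path in which the bonds change. For the old one, N4-C9 is half changed at 60% of that stretch.

B: Go past the top. What holds C9 to N4 on the product side, and what does the small ring look like?

A: Keep the eye on the same two distances: at 75% of the stretch of the path in which the bonds change the electronic energy at B3LYP-D3(BJ)/def2-SVP in the gas phase is 76.0 kcal/mol above the minimum at the reactant end of the path, with N4-N7 at 1.59 Å (bond order 0.89), N4-C9 at 1.80 Å (0.43).

B: That leaves the height of the saddle point itself.

A: The optimised saddle point stands for an 83.9 kcal/mol barrier in electronic energy above the minimum at the reactant end of the path at B3LYP-D3(BJ)/def2-SVP in the gas phase.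

B: Is there a second level on the same geometries?

A: Yes, and it yields an 84.3 kcal/mol barrier in electronic energy above the minimum at the reactant end of the path at ωB97M-V/def2-TZVP//B3LYP-D3(BJ)/def2-SVP in the gas phase.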